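Two groups frame the reacting atoms in `CC(=O)[C:6]1=[CH:2][C:8](=O)[C@@H:4]1[Si](C)(C)C`. C4 is a saturated ring carbon that carries the trimethylsilyl group and one hydrogen, and it is bonded to the carbonyl carbon C8 on one side and to C6 on the other. C6 carries the acetyl group and is joined by the ring double bond to C2, which bears one hydrogen and links to C8. The ring holds four carbon atoms: C4, C6, C2 and C8.

As drawn, C8-C4 breaks, C2-C6 drops to a single bond, and C6-C4 and C8-C2 each rise to a double bond. The ring opens to a chain with a ketene at its end. The two paths share these bond changes and go by the name of the new alkene. The E-alkene path ends at `CC(=O)/C(C=C=O)=C/[Si](C)(C)C`, where the trimethylsilyl group stands trans to the acetyl group and cis to the ketene arm. The Z-alkene path ends at `CC(=O)/C(C=C=O)=C\[Si](C)(C)C`, where the trimethylsilyl group stands cis to the acetyl group.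

From these structures the forecaster reasoned that the two paths would differ in the sense in which C4 rotates. It reasoned that the E-alkene path would turn the silyl group inward toward the forming ketene. The Z-alkene path would turn it outward. The forecaster expected a silicon-carbon antibonding orbital to accept density from the ketene framework at the inward position. The forecaster judged that the long carbon-silicon bonds would keep the methyl groups clear of the ketene. The forecaster thought that an outward silyl group would press its methyl groups against the acetyl carbonyl in the transition state. The inward position should bring the silyl group near only the hydrogen on C2 and the linear ketene. The forecaster expected that the E-alkene path would have the lower barrier. It also guessed the size of the gap between the two barriers.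

Unless something else is named, an energy here is an electronic energy at ωB97M-V/def2-TZVP on geometries from B3LYP-D3(BJ)/def2-SVP in the gas phase, and a barrier is counted from the reactant at its lowest located minimum. The order of the two paths: the blind forecast that the E-alkene path would have the lower barrier holds: the barrier in electronic energy above the reactant at its lowest located minimum at ωB97M-V/def2-TZVP//B3LYP-D3(BJ)/def2-SVP in the gas phase on the Z-alkene path, 28.2 kcal/mol, is higher than that on the E-alkene path, 25.3 kcal/mol. The blind forecast of 3.0 kcal/mol for the gap by which the E-alkene path would lie below the other, both barriers taken in electronic energy above the reactant at its lowest located minimum at ωB97M-V/def2-TZVP//B3LYP-D3(BJ)/def2-SVP in the gas phase, came out 0.1 kcal/mol too large, which counts as a hit.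

Read as a fork, the E-alkene path is favoured over the Z-alkene path, of the paths computed, and the barrier in electronic energy above the reactant at its lowest located minimum at ωB97M-V/def2-TZVP//B3LYP-D3(BJ)/def2-SVP in the gas phase of the Z-alkene path lies 2.9 kcal/mol above that of the E-alkene path.

Turning to the two transition states themselves, the charges are IAO charges and the bond orders are of Wiberg's kind, in the IAO basis, at B3LYP-D3(BJ)/def2-SVP. Placed along the reaction coordinate, the transition state is central in both paths. At the two ends of the breaking bond, the two paths are about the same in the charge on C8 and the charge on C4, all at the transition state.

The two products come next: the reaction energy in electronic energy between the separate, relaxed molecules of the two sides at ωB97M-V/def2-TZVP//B3LYP-D3(BJ)/def2-SVP in the gas phase on the E-alkene path, -1.0 kcal/mol, and that on the Z-alkene path, 0.0 kcal/mol, are about the same. Finally, the barrier in electronic energy above the reactant at its lowest located minimum at B3LYP-D3(BJ)/def2-SVP in the gas phase on the Z-alkene path, 24.8 kcal/mol, is higher than that on the E-alkene path, 23.3 kcal/mol.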